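`C[C:2]1=[C:8](c2cccc([N+](=O)[O-])c2)[CH2:7][O:3][S@:6](=O)[CH2:4]1>>C[C:2]([C:8](c1cccc([N+](=O)[O-])c1)=[CH2:7])=[CH2:4].O=[S:6]=[O:3]`

`COc1ccccc1[C:8]1=[C:2](C)[CH2:4][S@:6](=O)[O:3][CH2:7]1>>COc1ccccc1[C:8]([C:2](C)=[CH2:4])=[CH2:7].O=[S:6]=[O:3]`

The two reactions drawn here belong to one class: read from left to right, each is a retro-hetero-Diels-Alder loss of sulfur dioxide from a sultine to a diene.

The single change between the two structures is the aryl group on C8. The 3-nitrophenyl member carries a phenyl ring with a nitro group, and one ring carbon separates the carbon bearing that nitro group from the ring carbon bonded to C8. The 2-methoxyphenyl member carries a phenyl ring with a methoxy group, on the ring carbon directly adjacent to the one bonded to C8. Everything else is the same in both reactants. Each is a ring of six atoms that runs C2, C8, C7, O3, S6, C4 and back to C2. A double bond joins C2 and C8, C2 bears a methyl group, C4 and C7 are methylene carbons, and S6 bears a second oxygen outside the ring. In both reactions, two bonds break: C4-S6 and C7-O3. C4-C2 rises to a double bond. C8-C7 rises to a double bond. O3-S6 rises to a double bond. C2-C8 drops to a single bond. Neither broken bond touches C8, the atom that bears the changed group; its neighbour C7 is one end of the broken C7-O3 bond. The products are sulfur dioxide, which holds S6, O3 and the oxygen from outside the ring, and a diene with methylene ends at C4 and C7, the methyl group on C2 and the aryl group on C8.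

At 1.0 kcal/mol or less a gap counts as too close to call; both members' barriers are counted from the reactant at its lowest located minimum; each structure is optimised at B3LYP-D3(BJ)/def2-SVP, and the harmonic frequencies are computed on it at the same level; every barrier below is computed at B3LYP-D3(BJ)/def2-SVP in the gas phase; 298.15 K and 1 atm, ideal gas, are the conditions of the free energies.

In electronic energy, the 3-nitrophenyl member has a barrier of 17.6 kcal/mol and the 2-methoxyphenyl member one of 18.8 kcal/mol; the 3-nitrophenyl member's is the lower by 1.2 kcal/mol.

For the 3-nitrophenyl member the barrier in free energy is 16.3 kcal/mol, for the 2-methoxyphenyl member it is 17.2 kcal/mol: the two lie 0.9 kcal/mol apart, too close to call.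

The barriers move by -1.3 kcal/mol for the 3-nitrophenyl member and by -1.6 kcal/mol for the 2-methoxyphenyl member between electronic energy and free energy; taken as the 2-methoxyphenyl member's barrier less the 3-nitrophenyl member's, the gap is +1.2 kcal/mol in electronic energy and +0.9 kcal/mol in free energy, a move of 0.3 kcal/mol.

For the 289 pairs counted in this class, which 249 reactions make up, barriers move by 1.9 kcal/mol in the median, gaps by 0.3 kcal/mol, each taken without its sign; in eight of ten pairs the gap moves by 0.6 kcal/mol at most; of the 148 pairs whose gap is called in electronic energy, the order in free energy is the same in 138, the reverse in none and too close to call in 10; this pair is among those counted.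

If a further pair of this class is in question, the gap in electronic energy stands for the gap in free energy, give or take 0.6 kcal/mol in eight cases of ten; against a gap's 0.3 kcal/mol, a barrier's own median move is 1.9 kcal/mol: twice as much or more; none of these numbers says how accurate the harmonic treatment is.

This pair's gap moves by 0.3 kcal/mol, within the allowance of 0.6 kcal/mol; and the order that is called in electronic energy cannot be called in free energy.

How often such an estimate holds was counted on some computed cases of the class; for further cases it may hold less often.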